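In `C=[C:8]=[CH2:1].C[C:6](=O)[CH:4](C)C>>C=[C:8]([CH2:1][C:6](C)=O)[CH:4](C)C` the bonds C4-C8 and C6-C1 have to be made and the bond C4-C6 has to be broken. What is called its class here: steps of two public data sets, computed anew, whose bonds form, break and change in order between the same elements and in the same pattern as this one's.

Which molecules carry these atoms? The molecule `C=[C:8]=[CH2:1]` is allene, three carbons in a row joined by two double bonds. C8 is its central carbon, and C1 is one of its two terminal methylene carbons. The other terminal methylene carbon carries no label. The molecule `C[C:6](=O)[CH:4](C)C` is a ketone, and the bond to be broken is the one between its carbonyl carbon, C6, and the neighbouring carbon, C4.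

What sits at the four reacting atoms? C1 bears two hydrogens. C8 bears no hydrogen and has its second double bond to the unlabelled methylene carbon. C6 bears the carbonyl oxygen and a methyl group. C4 bears one hydrogen and two methyl groups, which makes it the central carbon of an isopropyl group.

What happens to the double bonds? C1-C8 drops to a single bond. The double bond from C8 to the unlabelled methylene carbon stays as drawn, and so does the carbonyl double bond at C6. No hydrogen changes its place.

How are the reacting atoms arranged in the transition state? At the saddle point C4, C6, C1 and C8 form a ring of four atoms.

What is new in the product `C=[C:8]([CH2:1][C:6](C)=O)[CH:4](C)C`? With the new bond C4-C8, the isopropyl group stands on C8. With the new bond C6-C1, the acetyl group stands on C1, which remains a methylene carbon and now links C8 to the carbonyl carbon.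

On geometries from B3LYP-D3(BJ)/def2-SVP throughout: electronic energies in the gas phase, with barriers from the separated molecules. This step's barrier reads 82.8 kcal/mol at B3LYP/def2-SVP and 75.2 kcal/mol at B3LYP-D3(BJ)/def2-SVP, a move by -7.6 kcal/mol. The class's own record, 189 steps computed alike: a median move of -7.1 kcal/mol, eight of ten from -8.6 kcal/mol to -5.6 kcal/mol: this step lies inside that span. In eight of ten or more of these steps the class's median, added to the barrier at B3LYP/def2-SVP, gave the barrier at B3LYP-D3(BJ)/def2-SVP to within 1.5 kcal/mol: on a next step of the class computed alike allow for that much. This step's own sum, 75.7 kcal/mol, misses its barrier at B3LYP-D3(BJ)/def2-SVP by 0.5 kcal/mol: within the allowance; with nothing added the two barriers lie 7.6 kcal/mol apart; this step is one of the 189 steps counted.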